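`CO[c:1]1oc(=O)[cH:3][cH:5][cH:4]1.FC(F)(F)[C:6]#[CH:7]>>CO[C@:1]12OC(=O)[C@H:3]([CH:5]=[CH:4]1)[CH:7]=[C:6]2C(F)(F)F`

`O=c1o[c:1](C(F)(F)F)[cH:4][cH:5][cH:3]1.FC(F)(F)[C:6]#[CH:7]>>O=C1O[C@@:1]2(C(F)(F)F)[CH:4]=[CH:5][C@@H:3]1[CH:7]=[C:6]2C(F)(F)F`

As drawn, from left to right, either reaction is a Diels-Alder reaction of a 2-pyrone with an alkyne.

One group separates the two drawings: C1 carries a methoxy group in the methoxy member and a trifluoromethyl group in the trifluoromethyl member. The rest of the pyrone is the same in both, a six-membered ring of C1, the ring oxygen, the carbonyl carbon, C3, C5 and C4, with the carbonyl carbon between the ring oxygen and C3. The partner is also the same, an alkyne whose C6 bears a trifluoromethyl group of its own and whose C7 bears a hydrogen.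

In each reaction two bonds form, C3-C7 and C1-C6, and no bond breaks as drawn. The triple bond C7-C6 becomes a double bond. In the pyrone, C4-C1 drops to a single bond, C3-C5 drops to a single bond, and C5-C4 rises to a double bond.

The changed group stands directly on C1, an atom that gains a bond, and it stays there in the product. C1 then has four single bonds: to that group, the ring oxygen, C4 and C6. Each product is a bicyclic lactone with C1 and C3 as bridgeheads, joined by three bridges of two atoms each: the ring oxygen with the carbonyl carbon, C4 with C5, and C6 with C7.

The numbers compared are electronic energies in the gas phase; both members' barriers are counted from the separated molecules; two barriers that lie 1.0 kcal/mol or less apart count as too close to call; the energies at both levels rest on the geometries optimised at B3LYP-D3(BJ)/def2-SVP.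

For the methoxy member the barrier at M06-2X/def2-TZVP is 20.1 kcal/mol, for the trifluoromethyl member it is 23.6 kcal/mol: the methoxy member has the lower one, by 3.5 kcal/mol.

At ωB97M-V/def2-TZVP the calculation gives 19.3 kcal/mol for the methoxy member and 23.0 kcal/mol for the trifluoromethyl member, a gap of 3.7 kcal/mol with the methoxy member as the lower.

From M06-2X/def2-TZVP to ωB97M-V/def2-TZVP the methoxy member's barrier moves by -0.8 kcal/mol and the trifluoromethyl member's by -0.6 kcal/mol; the trifluoromethyl member's barrier less the methoxy member's makes a gap of +3.5 kcal/mol before the change and of +3.7 kcal/mol after, a move of 0.2 kcal/mol.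

Among 533 counted pairs that 315 reactions of the class form, a gap moves by 0.3 kcal/mol in the median where a barrier moves by 0.5 kcal/mol (sizes alone), and by 0.6 kcal/mol or less in eight pairs of ten; the order that is called at M06-2X/def2-TZVP, in 319 pairs, stands at ωB97M-V/def2-TZVP in 273, is turned round in none and is too close to call in 46; this pair is one of those counted.

Should a further pair of this class come up, what the gap is at M06-2X/def2-TZVP serves as the estimate at ωB97M-V/def2-TZVP, and 0.6 kcal/mol is what eight of ten keep within; against a gap's 0.3 kcal/mol, a barrier's own median move is 0.5 kcal/mol: more, but not twice as much; none of these numbers says how accurate either level is.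

For this pair the gap's move is 0.2 kcal/mol: within the 0.6 kcal/mol of eight in ten; the methoxy member has the lower barrier at M06-2X/def2-TZVP and at ωB97M-V/def2-TZVP alike: the order holds.

How often such an estimate holds was counted on some computed cases of the class; for further cases it may hold less often.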